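In `CC(=O)N[c:1]1o[cH:2][cH:6][cH:9]1` the acetamido group sits on C1, right beside the ring oxygen, and C2 on the other side of that oxygen carries only hydrogen. In `CC/[CH:5]=[N:8]/C` C5 carries the ethyl group and N8 the methyl group. The full drawing reads `CC(=O)N[c:1]1o[cH:2][cH:6][cH:9]1.CC/[CH:5]=[N:8]/C>>CC[C@H:5]1[C@H:2]2O[C@:1](NC(C)=O)([CH:9]=[CH:6]2)[N:8]1C`. The step drawn here, read from left to right, is a hetero-Diels-Alder reaction of a diene with a heterodienophile. C2-C5 forms and C1-N8 forms. C5-N8 drops to a single bond. In the old furan ring, C2-C6 and C9-C1 drop to single bonds, and C6-C9 rises to a double bond. The path taken here is exo, and the reacting atoms form a ring of six.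

The forecaster expected the barrier to stand above that of an activated alkene because the imine is unactivated and the furan must give up the stabilisation of its ring. The forecaster reasoned that trading the imine's pi bond and the ring's pi system for two new bonds should release energy, and that the lost ring stabilisation and the cost of the bicyclic product should blunt this.

The setting, unless another is named: electronic energy, ωB97M-V/def2-TZVP//B3LYP-D3(BJ)/def2-SVP, the gas phase, with a barrier measured from the separated molecules. The calculation gives a barrier of 23.9 kcal/mol at ωB97M-V/def2-TZVP//B3LYP-D3(BJ)/def2-SVP in the gas phase, in electronic energy, above the separated molecules. The blind forecast of 27.0 kcal/mol for the barrier in electronic energy above the separated molecules at ωB97M-V/def2-TZVP//B3LYP-D3(BJ)/def2-SVP in the gas phase proved 3.1 kcal/mol too high.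

The two partners also form a complex at the reactant end of the path, and counting from that minimum yields a barrier of 31.0 kcal/mol at ωB97M-V/def2-TZVP//B3LYP-D3(BJ)/def2-SVP in the gas phase, in electronic energy, above the complex of the two partners. Both figures describe one and the same saddle point. Counted from the complex of the two partners the barrier in electronic energy at B3LYP-D3(BJ)/def2-SVP in the gas phase is 9.4 kcal/mol higher than counted from the separated molecules. One caution: in a basis of this size each partner borrows the other's basis functions once the two are close, which lowers the complex and the transition state by a few kcal/mol against the separated molecules (basis-set superposition).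

Now keep the structures and change the method. On the geometries optimised at B3LYP-D3(BJ)/def2-SVP, the saddle point's and those of the minima on both sides, the barrier in electronic energy above the separated molecules in the gas phase comes to 21.5 kcal/mol at B3LYP-D3(BJ)/def2-SVP, 25.9 kcal/mol at B3LYP-D3(BJ)/def2-TZVP, 25.3 kcal/mol at M06-2X/def2-TZVP, 21.2 kcal/mol at PBE0-D3(BJ)/def2-TZVP and 23.9 kcal/mol at ωB97M-V/def2-TZVP. Read as a shift from the geometry's own level, in electronic energy in the gas phase, the change from B3LYP-D3(BJ)/def2-SVP to B3LYP-D3(BJ)/def2-TZVP//B3LYP-D3(BJ)/def2-SVP raises the barrier, counted from the separated molecules, by 4.4 kcal/mol. Likewise, in electronic energy in the gas phase, the change from B3LYP-D3(BJ)/def2-SVP to M06-2X/def2-TZVP//B3LYP-D3(BJ)/def2-SVP raises the barrier, counted from the separated molecules, by 3.8 kcal/mol. Then, in electronic energy in the gas phase, the change from B3LYP-D3(BJ)/def2-SVP to PBE0-D3(BJ)/def2-TZVP//B3LYP-D3(BJ)/def2-SVP moves the barrier, counted from the separated molecules, by 0.3 kcal/mol: the two values count as about the same.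

One more variation remains. At B3LYP-D3(BJ)/def2-SVP, in electronic energy, a conductor-like polarizable continuum model of acetonitrile in place of the gas phase raises the barrier, counted from the separated molecules, by 2.5 kcal/mol, while at B3LYP-D3(BJ)/def2-SVP, in electronic energy, the SMD (solvation model based on density) continuum model of acetonitrile in place of the gas phase raises the barrier, counted from the separated molecules, by 2.2 kcal/mol. At B3LYP-D3(BJ)/def2-SVP, in electronic energy, a conductor-like polarizable continuum model of toluene in place of the gas phase raises the barrier, counted from the separated molecules, by 1.3 kcal/mol, and at B3LYP-D3(BJ)/def2-SVP, in electronic energy, the SMD (solvation model based on density) continuum model of toluene in place of the gas phase raises the barrier, counted from the separated molecules, by 1.3 kcal/mol.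

Where does the step lead? The step closes with a reaction energy of -7.3 kcal/mol at ωB97M-V/def2-TZVP//B3LYP-D3(BJ)/def2-SVP in the gas phase, in electronic energy, between the separate, relaxed molecules of the two sides. The blind forecast of -12.0 kcal/mol for the reaction energy in electronic energy between the separate, relaxed molecules of the two sides at ωB97M-V/def2-TZVP//B3LYP-D3(BJ)/def2-SVP in the gas phase proved 4.7 kcal/mol too low. The path itself shows a reaction energy of -0.2 kcal/mol at ωB97M-V/def2-TZVP//B3LYP-D3(BJ)/def2-SVP in the gas phase, in electronic energy, between the minima at the two ends of the path. The same span shows a reaction energy of 6.9 kcal/mol at B3LYP-D3(BJ)/def2-SVP in the gas phase, in electronic energy, between the minima at the two ends of the path.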